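`Fc1c(F)c(F)c([C:7]2=[CH:2][C:10](=[O:4])[C:9](=[O:6])[O:5]2)c(F)c1F`

A pentafluorophenyl group is attached to C7, the ring carbon bonded to O5 and double-bonded to C2. Further round the five-membered ring, C10 carries the ketone oxygen O4 and C9 carries the carbonyl oxygen O6, and C9 closes the ring through O5. The step as drawn is `Fc1c(F)c(F)c([C:7]2=[CH:2][C:10](=[O:4])[C:9](=[O:6])[O:5]2)c(F)c1F>>Fc1c(F)c(F)c([C:7]([CH:2]=[C:10]=[O:4])=[O:5])c(F)c1F.[C-:9]#[O+:6]`. As drawn, from left to right, this step is a loss of carbon monoxide from a furan-2,3-dione to an alpha-oxoketene. The bonds O5-C9 and C9-C10 break, so C9 leaves with O6 as carbon monoxide. In the remaining chain, O5-C7 rises to a double bond, C2-C7 drops to a single bond and C10-C2 rises to a double bond, while in the leaving fragment C9-O6 rises to a triple bond.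

What should the energy profile look like from these structures alone? The forecaster reasoned that two adjacent carbonyl groups would destabilize the ring and prime it to fragment. It argued that carbon monoxide would be an exceptionally stable leaving fragment. The forecaster also argued that breaking a carbon-carbon and a carbon-oxygen sigma bond would gain back only pi bonds. The forecaster concluded that a barrier would stand before the fragments and that the reaction energy would be uphill.

The energies can now be set out. What follows is electronic energy at ωB97M-V/def2-TZVP on geometries from B3LYP-D3(BJ)/def2-SVP in the gas phase wherever nothing else is named, with each barrier counted from the reactant at its lowest located minimum. For the saddle point, the calculation gives a barrier of 26.0 kcal/mol in electronic energy above the reactant at its lowest located minimum at ωB97M-V/def2-TZVP//B3LYP-D3(BJ)/def2-SVP in the gas phase. The blind forecast of 30.0 kcal/mol for the barrier in electronic energy above the reactant at its lowest located minimum at ωB97M-V/def2-TZVP//B3LYP-D3(BJ)/def2-SVP in the gas phase lies 4.0 kcal/mol over the calculated value.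

The same saddle point carries other numbers when the kind of energy changes. The vibrational terms begin with a barrier of 23.3 kcal/mol in electronic energy with zero-point energy above the reactant at its lowest located minimum at ωB97M-V/def2-TZVP//B3LYP-D3(BJ)/def2-SVP in the gas phase. Enthalpy comes next, with a barrier of 24.0 kcal/mol in enthalpy above the reactant at its lowest located minimum at ωB97M-V/def2-TZVP//B3LYP-D3(BJ)/def2-SVP in the gas phase. The harmonic treatment of free energy brings a barrier of 22.4 kcal/mol in free energy (harmonic, 1 atm) above the reactant at its lowest located minimum at ωB97M-V/def2-TZVP//B3LYP-D3(BJ)/def2-SVP in the gas phase. The treatment of low modes after Grimme gives each vibration an entropy between that of a harmonic oscillator and that of a free rotor, closer to the rotor the softer the vibration, while zero-point energy and enthalpy stay harmonic. Applied here, it yields a barrier of 22.6 kcal/mol in free energy (low modes after Grimme, 1 atm) above the reactant at its lowest located minimum at ωB97M-V/def2-TZVP//B3LYP-D3(BJ)/def2-SVP in the gas phase.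

The level of theory is the next variable. On the geometries optimised at B3LYP-D3(BJ)/def2-SVP, the saddle point's and those of the minima on both sides, the barrier in electronic energy above the reactant at its lowest located minimum in the gas phase comes to 27.0 kcal/mol at B3LYP-D3(BJ)/def2-SVP, 29.5 kcal/mol at M06-2X/6-31G(d), 30.2 kcal/mol at PBE0-D3(BJ)/def2-TZVP, 26.7 kcal/mol at ωB97X-D/6-311+G(d,p) and 26.0 kcal/mol at ωB97M-V/def2-TZVP.

Continuum treatment of the surroundings comes last. Going from the gas phase to the SMD (solvation model based on density) continuum model of acetonitrile at B3LYP-D3(BJ)/def2-SVP, in electronic energy, raises the barrier, counted from the reactant at its lowest located minimum, by 4.3 kcal/mol.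

The step ends on the product side. This path shows a reaction energy of 9.6 kcal/mol in electronic energy between the minima at the two ends of the path at ωB97M-V/def2-TZVP//B3LYP-D3(BJ)/def2-SVP in the gas phase. The blind forecast of 5.0 kcal/mol for the reaction energy in electronic energy between the separate, relaxed molecules of the two sides at ωB97M-V/def2-TZVP//B3LYP-D3(BJ)/def2-SVP in the gas phase lies 6.8 kcal/mol under the calculated value.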